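What does the step of carbon monoxide with this oxime do to its bonds, and what barrier does it carry? As drawn in `[C-:1]#[O+:6].C[NH:3]/[CH:8]=N\O>>C[NH:3][C:1](=[O:6])/[CH:8]=N\O`, C1 is the carbon of carbon monoxide, with a formal negative charge on it and a formal positive charge on O6, while C8 carries a hydrogen, the methylamino nitrogen N3 and a double bond to the oxime nitrogen, which bears a hydroxyl group. The steps of one class all share one pattern of changing bonds between the same elements; in this step a carbon-carbon bond forms, a carbon-nitrogen bond forms, a carbon-nitrogen bond breaks and a carbon-oxygen triple bond becomes a double bond; the members are steps that start from two molecules, taken from a public data set and computed anew. Of a structure only the changing bonds, and which of them have an atom in common, decide on membership; 10 non-hydrogen atoms is the largest member's size. C1 is the atom that receives both new bonds: C1-C8 forms and N3-C1 forms, and N3-C8 breaks in the same step. C1-O6 drops to a double bond, and the drawn product carries no formal charges on C1 and O6. At the saddle point, C1, N3 and C8 form a ring of three atoms, and O6 lies outside it. In the product `C[NH:3][C:1](=[O:6])/[CH:8]=N\O`, C1 is an amide carbonyl carbon bearing O6, N3 and C8; N3 bears the methyl group, its hydrogen and C1; C8 bears its hydrogen, the oxime nitrogen and C1. Barriers from the separated molecules, in electronic energy, in the gas phase, on geometries optimised at B3LYP-D3(BJ)/def2-SVP. This step's barrier is 59.6 kcal/mol at B3LYP-D3(BJ)/def2-SVP and 69.5 kcal/mol at ωB97M-V/def2-TZVP: it moves by +9.9 kcal/mol. Among the 68 steps of its class computed alike the median move is +8.7 kcal/mol; between +6.4 kcal/mol and +11.5 kcal/mol lie eight of ten: this step lies inside that span. The barrier at B3LYP-D3(BJ)/def2-SVP with the class's median added came within 2.8 kcal/mol of the barrier at ωB97M-V/def2-TZVP in eight of ten or more of these steps: allow for as much on a next step of the class. With nothing added this step's barriers at B3LYP-D3(BJ)/def2-SVP and at ωB97M-V/def2-TZVP lie 9.9 kcal/mol apart; with the median added the sum reads 68.3 kcal/mol and misses by 1.2 kcal/mol: within the allowance. This step is one of the 68 steps counted.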